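`C[Si](C)(C)[N:6]=[N+:2]=[N-:4].C/[CH:8]=[CH:5]\CC#N`

What are the barrier and the reaction energy of the step below at each of three levels of theory, all applied to one set of optimised structures?

The azide carries a trimethylsilyl group on N6, and its chain runs from there through N2 to N4, the end nitrogen, which bears no substituent. The alkene has two reacting carbons: C8 bears a methyl group, and C5 bears a methylene group that ends in a cyano group. Each of these two carbons also carries one hydrogen. The reaction as drawn is `C[Si](C)(C)[N:6]=[N+:2]=[N-:4].C/[CH:8]=[CH:5]\CC#N>>C[Si](C)(C)[N:6]1[N:2]=[N:4][C@@H:8](C)[C@H:5]1CC#N`. The step drawn here, read from left to right, is a 1,3-dipolar cycloaddition of an azide to an alkene.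

Reading the two sides against each other, N6-C5 forms and N4-C8 forms, and these two new bonds close a five-membered ring of N6, N2, N4, C8 and C5 in the product. C5-C8 drops to a single bond, and N6-N2 drops to a single bond. In the product, the silyl-bearing N6 is bonded to C5, and the methyl-bearing C8 is bonded to N4.

The saddle point, where the reacting atoms form a ring of five atoms, and the minima on both sides were optimised at B3LYP-D3(BJ)/def2-SVP; every other level is a single point on those geometries. How high is the barrier at the geometry's own level? What do the other two levels give on the same structures? How far apart do their numbers lie?

For the energies, unless something else is named, an energy here is an electronic energy at B3LYP-D3(BJ)/def2-SVP in the gas phase and a barrier is counted from the separated molecules. The step has a barrier of 14.8 kcal/mol above the separated molecules, in electronic energy at B3LYP-D3(BJ)/def2-SVP in the gas phase. The first single point gives a barrier of 19.3 kcal/mol above the separated molecules, in electronic energy at PBE0-D3(BJ)/def2-TZVP//B3LYP-D3(BJ)/def2-SVP in the gas phase. The second single point gives a barrier of 21.6 kcal/mol above the separated molecules, in electronic energy at ωB97M-V/def2-TZVP//B3LYP-D3(BJ)/def2-SVP in the gas phase.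

Now the two ends of the step. The optimised minima yield a reaction energy that comes to -23.5 kcal/mol between the separate, relaxed molecules of the two sides, in electronic energy at B3LYP-D3(BJ)/def2-SVP in the gas phase. On the same structures, the first single point gives a reaction energy that comes to -24.7 kcal/mol between the separate, relaxed molecules of the two sides, in electronic energy at PBE0-D3(BJ)/def2-TZVP//B3LYP-D3(BJ)/def2-SVP in the gas phase. The second single point gives a reaction energy that comes to -26.2 kcal/mol between the separate, relaxed molecules of the two sides, in electronic energy at ωB97M-V/def2-TZVP//B3LYP-D3(BJ)/def2-SVP in the gas phase.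

That leaves the distance between the barriers, taken in the same order of levels. Set against B3LYP-D3(BJ)/def2-SVP, PBE0-D3(BJ)/def2-TZVP//B3LYP-D3(BJ)/def2-SVP raises the barrier, counted from the separated molecules, by 4.5 kcal/mol; both barriers are in electronic energy in the gas phase. For the remaining level, set against B3LYP-D3(BJ)/def2-SVP, ωB97M-V/def2-TZVP//B3LYP-D3(BJ)/def2-SVP raises the barrier, counted from the separated molecules, by 6.8 kcal/mol; both barriers are in electronic energy in the gas phase.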